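Bonds to make in `C[C:6](C)=[N+:3]=[N-:5].CC(C)N(C)[C:4]#[N:7]>>CC(C)N(C)[C:4]1=[N:7][N:5]=[N:3][C:6]1(C)C`: C6-C4 and N5-N7. C6 is the diazo carbon with its two methyl groups, and N5 is the terminal nitrogen of the diazo unit. C4 and N7 are the two atoms of the cyano group, and C4 carries the nitrogen with the methyl and isopropyl groups. Nothing is drawn as breaking outright. C6-N3 drops to a single bond, and C4-N7 is drawn triple on the left and double on the right. The product holds a five-membered ring of C4, N7, N5, N3 and C6.

The step drawn here, read from left to right, is a 1,3-dipolar cycloaddition of a diazo compound to a cyano group.

At the saddle point the reacting atoms form a ring of five atoms. The saddle point and the minima on both sides were optimised at B3LYP-D3(BJ)/def2-SVP, and each other level here is a single point on those structures. Open questions: how high is the barrier, what does each other level give for the same structures, and how far does each number lie from the one at the geometry's own level?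

The setting, unless another is named: electronic energy, B3LYP-D3(BJ)/def2-SVP, the gas phase, with a barrier measured from the separated molecules.

Start at home: the calculation puts the step at an 18.4 kcal/mol barrier at B3LYP-D3(BJ)/def2-SVP in the gas phase, in electronic energy, above the separated molecules. Now the single points, one name after another. The first comes to a 25.8 kcal/mol barrier at B3LYP/6-31G(d)//B3LYP-D3(BJ)/def2-SVP in the gas phase, in electronic energy, above the separated molecules. The next basis set gives a 27.2 kcal/mol barrier at B3LYP/def2-SVP//B3LYP-D3(BJ)/def2-SVP in the gas phase, in electronic energy, above the separated molecules. With the next functional, the same saddle point carries an 18.1 kcal/mol barrier at PBE0-D3(BJ)/def2-SVP//B3LYP-D3(BJ)/def2-SVP in the gas phase, in electronic energy, above the separated molecules. The pair still open comes out at a 24.1 kcal/mol barrier at ωB97X-D/def2-TZVP//B3LYP-D3(BJ)/def2-SVP in the gas phase, in electronic energy, above the separated molecules and a 21.3 kcal/mol barrier at ωB97M-V/def2-TZVP//B3LYP-D3(BJ)/def2-SVP in the gas phase, in electronic energy, above the separated molecules.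

Now the two ends of the path, with the levels in the same order. The geometry's own level has a -23.6 kcal/mol reaction energy at B3LYP-D3(BJ)/def2-SVP in the gas phase, in electronic energy, between the separate, relaxed molecules of the two sides. The two single points that opened the run give a -17.5 kcal/mol reaction energy at B3LYP/6-31G(d)//B3LYP-D3(BJ)/def2-SVP in the gas phase, in electronic energy, between the separate, relaxed molecules of the two sides and a -15.3 kcal/mol reaction energy at B3LYP/def2-SVP//B3LYP-D3(BJ)/def2-SVP in the gas phase, in electronic energy, between the separate, relaxed molecules of the two sides. Then come a -32.1 kcal/mol reaction energy at PBE0-D3(BJ)/def2-SVP//B3LYP-D3(BJ)/def2-SVP in the gas phase, in electronic energy, between the separate, relaxed molecules of the two sides, a -25.5 kcal/mol reaction energy at ωB97X-D/def2-TZVP//B3LYP-D3(BJ)/def2-SVP in the gas phase, in electronic energy, between the separate, relaxed molecules of the two sides and a -27.3 kcal/mol reaction energy at ωB97M-V/def2-TZVP//B3LYP-D3(BJ)/def2-SVP in the gas phase, in electronic energy, between the separate, relaxed molecules of the two sides.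

Back to the barrier, to set each single point against the geometry's own level, same order again. For the opening single point, with B3LYP-D3(BJ)/def2-SVP as the reference, B3LYP/6-31G(d)//B3LYP-D3(BJ)/def2-SVP gives a barrier, counted from the separated molecules, that is 7.4 kcal/mol higher, in electronic energy in the gas phase. The dispersion term gets an entry of its own: at B3LYP-D3(BJ)/def2-SVP, in electronic energy, the D3(BJ) dispersion term lowers the barrier, counted from the separated molecules, by 8.8 kcal/mol. Next in line, with B3LYP-D3(BJ)/def2-SVP as the reference, PBE0-D3(BJ)/def2-SVP//B3LYP-D3(BJ)/def2-SVP moves the barrier, counted from the separated molecules, by no more than 0.3 kcal/mol, in electronic energy in the gas phase: the two values count as about the same. For the pair at the end of the run, with B3LYP-D3(BJ)/def2-SVP as the reference, ωB97X-D/def2-TZVP//B3LYP-D3(BJ)/def2-SVP gives a barrier, counted from the separated molecules, that is 5.7 kcal/mol higher, in electronic energy in the gas phase. And for its second member, with B3LYP-D3(BJ)/def2-SVP as the reference, ωB97M-V/def2-TZVP//B3LYP-D3(BJ)/def2-SVP gives a barrier, counted from the separated molecules, that is 2.9 kcal/mol higher, in electronic energy in the gas phase.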